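The forecaster thought first of the carbon between the two ring nitrogens, the one that bears chlorine.

The reaction as drawn is `c1c(-n2c(cn[c:6]2[Cl:8])-c2ccc(F)cc2)ccc(c1)Cl.c1cc[n-:5]c1>>c1c(Cl)ccc(-n2[c:6](-[n:5]3cccc3)ncc2-c2ccc(cc2)F)c1.[Cl-:8]`. Two bonds change between the two sides: C6-N5 forms and C6-Cl8 breaks. What happens here is an attack of an anion on an aromatic carbon that carries a halogen.

How readily would this ring accept the anion? The forecaster reasoned that the ring nitrogen beside C6 could take up charge. It thought that both nitrogens and the chlorine would pull on C6 inductively. It argued that the second ring nitrogen would donate its lone pair into the ring, and that the activation of C6 would stay limited. The forecaster judged the pyrrolide a delocalized and weakly basic anion, and it thought that this anion would be a limited nucleophile.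

What would the height of the barrier depend on? The forecaster reasoned that contacts between the anion and the ring hydrogens would bind the two partners strongly. It thought that this binding would be partly given up at the transition state, and that the barrier would carry that cost.

What would the two changing bonds look like at the saddle point? The forecaster argued that a clearly exothermic step would favour a somewhat early structure. It reasoned that a poor acceptor ring would need substantial bond formation before chloride could depart. It expected a stretched carbon-chlorine bond beside a forming bond of substantial development.

Now the calculation. Energies and geometries come from OrbMol v2 (a neural network potential). Throughout, values are gas-phase electronic energy, counted from the two partners' complex.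

How much energy separates the two sides? Across the whole step the computation shows a reaction energy that comes to -40.4 kcal/mol from start to end of the path, the products lying together as one complex.

How high is the step? The climb comes out as a barrier of 13.8 kcal/mol. The blind forecast of 18.0 kcal/mol for the barrier lies 4.2 kcal/mol over the calculated value. The start is one located arrangement of the partners, in one conformer, which need not be the lowest.

How far have the two bonds changed at the transition state? GFN2-xTB supplied charges and Wiberg bond orders. The optimised saddle point has a C6-N5 bond order of 0.40 at the transition state, beside a C6-Cl8 bond order of 0.91.

And the lengths? For the forming bond, the structures show a C6-N5 separation of 1.40 Å at the product end and C6-N5 at 1.97 Å at the saddle. The forecast of 1.82 Å for C6-N5 is 0.15 Å shorter than the calculated value.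

The bond to chlorine remains. Its two computed pictures show C6-Cl8 at 1.71 Å in the path's first minimum and C6-Cl8 at 1.77 Å in the transition structure. The guess of 2.05 Å for C6-Cl8 is 0.28 Å longer than the calculated value. The potential approximates ωB97M-V with def2-TZVPD. The energy of the saddle point was lowered by three tenths of a kcal/mol, a shift fitted to DFT on similar steps.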